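Two rings and an aldehyde: the forecaster thought at once of a cycloaddition in which the furan ring would serve as the four-carbon partner and the carbon-oxygen double bond as the two-atom partner. The whole change is `Br[c:3]1o[cH:9][cH:5][cH:1]1.c1csc([CH:8]=[O:6])c1>>Br[C@:3]12O[C@H:9]([CH:5]=[CH:1]1)[C@@H:8](c1cccs1)[O:6]2`. To fix names, partner A is `Br[c:3]1[cH:1][cH:5][cH:9]o1`, which bears C1, C3, C5 and C9, and partner B is `[O:6]=[CH:8]c1cccs1`, which bears O6 and C8. As drawn, C9-C8 forms and C3-O6 forms, and the reacting atoms make a ring of six at the exo transition state. In the product C5-C1 rises to a double bond, while C9-C5, C1-C3 and C8-O6 each drop to a single bond.

The forecaster reasoned that C8 would be the electrophilic end of the aldehyde group and that C9 would be the most nucleophilic end of the furan. It therefore expected the carbon-carbon contact to be the tighter of the two at the saddle point. The forecaster argued that positive charge growing on C3 would be steadied by the ring oxygen and by the bromine lone pairs, and that negative charge would collect on O6. On those grounds the carbon-oxygen contact was expected to be clearly the longer one. For the barrier, the forecaster judged that a furan should be a reluctant partner in such an addition and that a plain aldehyde without acid should be a poor one. It reasoned that the cost of bringing two molecules into one would come on top. The forecaster assumed that the reaction would run against the free energy, so the saddle point should not come early. With one tight and one long contact in mind, it guessed a central transition state.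

Now to the geometry that the optimisation delivers. At the carbon-carbon contact the saddle point has C9-C8 at 1.89 Å at the transition state. The forecast of 2.05 Å for C9-C8 came out 0.16 Å too long. The other new contact appears with C3-O6 at 1.95 Å. For this distance, the forecast of 2.45 Å for C3-O6 came out 0.50 Å too long.

How far along are the two new bonds there? A word on the yardstick: bond orders are Wiberg bond orders in the IAO basis, at B3LYP-D3(BJ)/def2-SVP. By that yardstick C9-C8 stands at 63% of its change in bond order at the transition state, and C3-O6 stands at 43% of its change in bond order. Across the pair, on average the two forming bonds stand at 53% of their change in bond order. On the position of the saddle point, the blind forecast that the transition state would be central holds: the transition state is central.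

What does it cost to get there? The convention comes in here: barriers are counted from the separated molecules; unless something else is named they are given in free energy (low modes after Grimme, 1 M), in the gas phase, at ωB97M-V/def2-TZVP//B3LYP-D3(BJ)/def2-SVP. Splitting the electronic climb into its parts, the 30.7 kcal/mol of electronic energy to distort partner A, the 20.1 kcal/mol of electronic energy to distort partner B and the electronic interaction energy of -23.9 kcal/mol between them add up to the barrier of 26.9 kcal/mol in electronic energy above the separated molecules at B3LYP-D3(BJ)/def2-SVP in the gas phase. Between the two partners, the electronic distortion energy of partner B at B3LYP-D3(BJ)/def2-SVP in the gas phase, 20.1 kcal/mol, is smaller than that of partner A, 30.7 kcal/mol. For the overall balance of the step the calculation finds a reaction energy of 19.2 kcal/mol in free energy (low modes after Grimme, 1 M) between the separate, relaxed molecules of the two sides at ωB97M-V/def2-TZVP//B3LYP-D3(BJ)/def2-SVP in the gas phase. The climb itself comes out as a barrier of 40.4 kcal/mol in free energy (low modes after Grimme, 1 M) above the separated molecules at ωB97M-V/def2-TZVP//B3LYP-D3(BJ)/def2-SVP in the gas phase. The blind forecast of 34.0 kcal/mol for the barrier in free energy (low modes after Grimme, 1 M) above the separated molecules at ωB97M-V/def2-TZVP//B3LYP-D3(BJ)/def2-SVP in the gas phase came out 6.4 kcal/mol too low.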